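Begin with what the drawing settles: `Fc1cccc([C:10]([CH:8]=[C:9]=[O:7])=[O:5])c1.CO[C:1]#[CH:3]>>CO[c:1]1[o:5][c:10](-c2cccc(F)c2)[cH:8][c:9](=[O:7])[cH:3]1`. In the ketene `[O:7]=[C:9]=[CH:8][C:10](=[O:5])c1cccc(F)c1`, O5 is the carbonyl oxygen on C10, and C10 also bears the aryl ring with its fluorine. C8 joins C10 to C9, the central carbon of the ketene unit, which holds O7. The alkyne `[CH:3]#[C:1]OC` has the methoxy group on C1 and a hydrogen on C3. In the second reaction the alkyne is `[CH:3]#[C:1]C`, with a methyl group in that place on C1. Nothing else differs. The varied group sits directly on an atom that gains a bond: O5-C1 and C9-C3 are the two bonds that form, giving `COc1cc(=O)cc(-c2cccc(F)c2)o1` in the methoxy member and `Cc1cc(=O)cc(-c2cccc(F)c2)o1` in the methyl member.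

What can be asked of these structures before any energy is known? From them one would expect C9 to be strongly electrophilic. The forecaster reasoned that a methoxy group on C1 would push density onto C3 and make that carbon strongly nucleophilic. It argued that C3 would be the atom attacking C9 and that the oxygen lone pair would stabilise positive character at C1. A methyl group on C1 was thought to be a weak donor that would leave the alkyne a poor nucleophile. The forecaster expected the methoxy member to have the lower barrier and guessed a figure for the gap between the two.

For the energies that must answer this, the level is ωB97M-V/def2-TZVP//B3LYP-D3(BJ)/def2-SVP in the gas phase and the energies are given in electronic energy, unless something else is named; a barrier is counted from the separated molecules. The blind forecast that the methoxy member would have the lower barrier holds: the barrier in electronic energy above the separated molecules at ωB97M-V/def2-TZVP//B3LYP-D3(BJ)/def2-SVP in the gas phase for the methyl member, 19.4 kcal/mol, is higher than that for the methoxy member, 9.2 kcal/mol. As for the size of the gap, the blind forecast of 7.0 kcal/mol for the gap by which the methoxy member would lie below the other, both barriers taken in electronic energy above the separated molecules at ωB97M-V/def2-TZVP//B3LYP-D3(BJ)/def2-SVP in the gas phase, came out 3.2 kcal/mol too small. In the calculation, the barrier in electronic energy above the separated molecules at ωB97M-V/def2-TZVP//B3LYP-D3(BJ)/def2-SVP in the gas phase of the methyl member lies 10.2 kcal/mol above that of the methoxy member. A sceptic next asks whether the order of the two barriers hangs on the method behind the energies. The barrier in electronic energy above the separated molecules at B3LYP-D3(BJ)/def2-SVP in the gas phase for the methoxy member, 2.8 kcal/mol, is lower than that for the methyl member, 11.9 kcal/mol.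

What do the bonds do at each transition state? By bond order is meant the Wiberg bond order in the IAO basis, at B3LYP-D3(BJ)/def2-SVP. The varied group sits on C1. The bond to ask about now is O5-C1, which closes onto that very carbon. The share of its change in bond order that O5-C1 has made at the transition state of the methoxy member, 2%, is smaller than that at the transition state of the methyl member, 11%. And C9-C3, at the other end of the alkyne? The share of its change in bond order that C9-C3 has made at the transition state of the methoxy member, 26%, is smaller than that at the transition state of the methyl member, 37%. Within each member, which of the two stands further on? At the transition state of the methoxy member, C9-C3 is further along than O5-C1, and at the transition state of the methyl member, O5-C1 is less advanced than C9-C3. A sceptic wants the mean of the two as well: the mean share of their change in bond order that the two forming bonds have made at the transition state of the methyl member, 24%, is larger than that at the transition state of the methoxy member, 14%. How evenly do the two bonds change? The synchronicity at the transition state of the methyl member, 0.44, is larger than that at the transition state of the methoxy member, 0.14. Where on the path does this place the saddle point? The transition state is early in both members. And where does the step end? The reaction energy in electronic energy between the separate, relaxed molecules of the two sides at ωB97M-V/def2-TZVP//B3LYP-D3(BJ)/def2-SVP in the gas phase for the methoxy member, -71.0 kcal/mol, is lower than that for the methyl member, -57.7 kcal/mol.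

Does the progress of C9-C3 at the transition state go along with the barrier here? In this pair the lower barrier in electronic energy above the separated molecules at ωB97M-V/def2-TZVP//B3LYP-D3(BJ)/def2-SVP in the gas phase goes with the smaller share of its change in bond order that C9-C3 has made at the transition state.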